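A: The ring in which the bonds change here has six atoms at the saddle point of `O=C(C(F)(F)F)/[CH:4]=[CH:1]\[O:2][CH2:3][CH:9]=[CH2:6]>>O=C(C(F)(F)F)[C@H:4]([CH2:6][CH:9]=[CH2:3])[CH:1]=[O:2]`: C4, C1, O2, C3, C9 and C6, in a chair.

B: Walk me round those atoms as drawn. What does the reactant hold at each position?

A: C4 and C1 are the two carbons of the alkene. C4 carries the carbonyl group that bears the trifluoromethyl group, and C1 carries O2. O2 is an ether oxygen, and its other neighbour is C3, the methylene carbon of an allyl group. The double bond of that allyl group runs from C9 to C6.

B: So C4 and C6 are the two ends of the chain of reacting atoms, and in the reactant they share no bond. What happens to them?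

A: C4-C6 forms. O2-C3 breaks in the same step, so the allyl unit leaves the oxygen and stands on carbon.

B: And the double bonds?

A: C4-C1 drops to a single bond, and C1-O2 rises to a double bond, so C1 becomes an aldehyde carbon. C9-C6 drops to a single bond, and C3-C9 rises to a double bond, so C3 is now the methylene end of a terminal alkene.

B: What does C4 look like in the product, `C=CC[C@H](C=O)C(=O)C(F)(F)F`?

A: C4 keeps one hydrogen and bears four different groups: that hydrogen, the aldehyde, the trifluoromethyl ketone and the allyl chain through C6. It is a stereocentre, and the two carbonyl groups now stand on the same carbon.

B: That makes this a Claisen rearrangement of an allyl vinyl ether. How high is its barrier?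

A: Energies are electronic, at B3LYP-D3(BJ)/def2-SVP; the barrier is counted from the minimum at the reactant end of the path; each number in a solvent rests on single points at the gas-phase geometries and is set against the gas phase; 0.5 kcal/mol or less counts as about the same. The calculation gives this step a barrier of 25.7 kcal/mol in the gas phase.

B: Acetonitrile raises the barrier by 0.3 kcal/mol in the conductor-like model and raises it by 0.5 kcal/mol in SMD: both count as about the same as in the gas phase.

A: Toluene raises the barrier by 0.2 kcal/mol in the conductor-like model and raises it by 0.4 kcal/mol in SMD: both count as about the same as in the gas phase.

B: In the conductor-like model the barrier comes out about the same in acetonitrile and in toluene: 0.1 kcal/mol apart.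

A: Charges are IAO charges.

B: The labelled atoms are the six of the chain as drawn, C4, C1, O2, C3, C9 and C6: C4-C6 forms, O2-C3 breaks, C1-O2 and C3-C9 each rise to a double bond, and C4-C1 and C9-C6 each drop to a single bond.

A: The labelled atoms bear 0.14 e more charge, whatever its sign, at the transition state than at the reactant end of the path. Take 100 steps computed alike whose labelled atoms bear over 0.10 e more charge, signs aside, at the transition state: acetonitrile in the conductor-like model lowers the barrier in 64 of them, leaves it about the same in 20 and raises it in 16; this step is among the 20 with about the same barrier; in SMD acetonitrile leaves this step's barrier about the same.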